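`C/[N+:9]([CH2-:3])=[CH:5]/c1ccccc1.C1[CH:8]=[CH:1]1`

Five atoms make up the ring in which the bonds change: C3, N9 and C5 of `C/[N+:9]([CH2-:3])=[CH:5]/c1ccccc1`, and C1 and C8 of `C1[CH:8]=[CH:1]1`. In the first molecule N9 carries the formal positive charge, the methylene carbon C3 the negative one, and C5 bears the phenyl group. In the second, C8 and C1 are the two doubly bonded carbons of a three-membered ring.

Which bonds must change to reach `C[N:9]1[CH2:3][C@H:1]2C[C@H:8]2[C@@H:5]1c1ccccc1`? C5-C8 forms and C3-C1 forms. C5-N9 drops to a single bond, and C8-C1 drops to a single bond. The product holds a new five-membered ring that shares the C1 and C8 edge with the old three-membered one. The saddle point located for this step is the endo one.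

How high is the barrier, and from where is it counted? A convention comes before any energy: barriers are counted from the separated molecules; unless something else is named they are given in electronic energy, in the gas phase, at ωB97M-V/def2-TZVP//B3LYP-D3(BJ)/def2-SVP.

What does the saddle point cost against the two molecules held apart? On that count the step has a -3.0 kcal/mol barrier in electronic energy above the separated molecules at ωB97M-V/def2-TZVP//B3LYP-D3(BJ)/def2-SVP in the gas phase.

What if the count starts at the complex that the two partners form on their approach? From that minimum the same saddle point stands as a 2.3 kcal/mol barrier in electronic energy above the complex of the two partners at ωB97M-V/def2-TZVP//B3LYP-D3(BJ)/def2-SVP in the gas phase.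

How wide is the gap between the two starting points at the level of the geometry itself? There, counted from the complex of the two partners the barrier in electronic energy at B3LYP-D3(BJ)/def2-SVP in the gas phase is 6.5 kcal/mol higher than counted from the separated molecules. Keep basis-set superposition in mind: with a double-zeta basis, partners that sit close use each other's basis functions, so the complex and the saddle point both come out a few kcal/mol too low relative to the separated molecules.

What do other levels make of the same geometries? Side by side, the barrier in electronic energy above the separated molecules in the gas phase, always with the saddle point and the minima on both sides as optimised at B3LYP-D3(BJ)/def2-SVP, comes to -4.9 kcal/mol at B3LYP-D3(BJ)/def2-SVP, -2.4 kcal/mol at M06-2X/def2-TZVP, -5.5 kcal/mol at PBE0-D3(BJ)/def2-SVP, -1.7 kcal/mol at ωB97X-D/def2-TZVP and -3.0 kcal/mol at ωB97M-V/def2-TZVP.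

How does each shift look against the geometry's own level? For one functional, in electronic energy in the gas phase, the change from B3LYP-D3(BJ)/def2-SVP to M06-2X/def2-TZVP//B3LYP-D3(BJ)/def2-SVP raises the barrier, counted from the separated molecules, by 2.5 kcal/mol. For another, in electronic energy in the gas phase, the change from B3LYP-D3(BJ)/def2-SVP to ωB97X-D/def2-TZVP//B3LYP-D3(BJ)/def2-SVP raises the barrier, counted from the separated molecules, by 3.2 kcal/mol. For the remaining one, in electronic energy in the gas phase, the change from B3LYP-D3(BJ)/def2-SVP to PBE0-D3(BJ)/def2-SVP//B3LYP-D3(BJ)/def2-SVP moves the barrier, counted from the separated molecules, by 0.6 kcal/mol, which counts as about the same.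

What does a surrounding medium do to the count? With the first continuum, going from the gas phase to a conductor-like polarizable continuum model of toluene at B3LYP-D3(BJ)/def2-SVP, in electronic energy, moves the barrier, counted from the separated molecules, by 0.6 kcal/mol, which counts as about the same. With the second, going from the gas phase to a conductor-like polarizable continuum model of acetonitrile at B3LYP-D3(BJ)/def2-SVP, in electronic energy, raises the barrier, counted from the separated molecules, by 1.1 kcal/mol.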